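Bonds to make in `C/[N+:4]([CH2-:6])=[CH:9]\[C:5](C)=O.Br[C:2]#[CH:7]>>C[N:4]1[CH2:6][C:2](Br)=[CH:7][C@@H:9]1[C:5](C)=O`: C9-C7 and C6-C2. Bonds to break outright: none as drawn, though two multiple bonds each end up with one bond fewer.

As drawn, from left to right, this step is a 1,3-dipolar cycloaddition of an azomethine ylide to an alkyne.

Left side, two molecules. The ylide `[CH2-:6]/[N+:4](C)=[CH:9]/[C:5](C)=O` is a three-atom chain of C6, N4 and C9. C6 is a methylene end with a formal negative charge. N4 has a formal positive charge and a methyl group, and a double bond joins it to C9. C9 has one hydrogen and an acetyl group, attached through C5. The alkyne `[CH:7]#[C:2]Br` has its triple bond between C7 and C2, with hydrogen on C7 and bromine on C2.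

Right side, one molecule: `C[C:5](=O)[C@H:9]1[CH:7]=[C:2](Br)[CH2:6][N:4]1C`, a neutral five-membered ring with one nitrogen in it. The new bonds pair the ends like this: C6, the methylene end, is bonded to C2, the carbon with bromine; C9, the carbon with the acetyl group, is bonded to C7, the carbon with hydrogen. In the product, C7-C2 is a double bond and N4 and C9 are joined by a single bond. The formal charges on N4 and C6 are gone. C9 is a stereocentre in the product, drawn as one enantiomer.

The class is one in which two molecules become one; everything here is at B3LYP-D3(BJ)/def2-SVP in the gas phase, the geometries and harmonic frequencies too; each reaction energy is the difference between the separate, relaxed molecules of the two sides: what the product side has, less what the reactant side has. This step's reaction energy is -77.5 kcal/mol in electronic energy and -73.7 kcal/mol with zero-point energy: a correction of +3.8 kcal/mol. Zero-point energy is what vibrations hold even at absolute zero; one molecule made from two has more vibrations than the two had together. Across all classes, over 22,029 computed steps in which two molecules become one (none larger than 28 non-hydrogen atoms), the correction has a median of +4.5 kcal/mol, and four in five lie between +3.4 kcal/mol and +5.6 kcal/mol; so a step of no known class is estimated by its electronic reaction energy plus 4.5 kcal/mol, with 1.1 kcal/mol as the margin. That count is mostly of cycloadditions, though, and a whole class of any kind can lie outside its margin. Narrowed to this class (482 counted steps) the median correction is +4.8 kcal/mol and four in five fall between +4.2 kcal/mol and +5.8 kcal/mol; this step lies under that range. To estimate the reaction energy with zero-point energy of a further step of this class, add 4.8 kcal/mol to its electronic reaction energy and allow 1.0 kcal/mol, that range's farthest reach from its median; a margin here is on the correction alone, not on the reaction energy's own accuracy. For this step the count of molecules alone leads to -73.0 kcal/mol, the calculation to -73.7 kcal/mol: a gap of 0.7 kcal/mol, inside the count's margin of 1.1 kcal/mol. With the class's median instead, -77.5 kcal/mol plus 4.8 kcal/mol makes -72.7 kcal/mol, 1.0 kcal/mol away from the computed -73.7 kcal/mol, inside the class's margin of 1.0 kcal/mol; the nearer estimate is the coarser one; since the class's margin is the longer side of the class's range, a step beyond the end nearer the median can still lie inside that margin.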